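Question: how far does the computed barrier of the step below differ from level to level of theory when the same optimised structures are used throughout?

In the step `C[C:7]([O:4][C@@H:3](c1ccc(Cl)cc1)[CH:5]=[CH2:6])=[CH2:9]>>C[C:7](=[O:4])[CH2:9][CH2:6]/[CH:5]=[CH:3]/c1ccc(Cl)cc1`, C3 carries a para-chlorophenyl group and is bonded to O4 and to C5, and C5 is double-bonded to the methylene end C6. O4 is also bonded to C7, which carries a methyl group and a double bond to the methylene end C9. Comparing the two sides of the arrow, C9-C6 forms and O4-C3 breaks. In the same step C7-O4 rises to a double bond and C3-C5 rises to a double bond, while C9-C7 drops to a single bond and C5-C6 drops to a single bond. C7 ends as the carbonyl carbon of a methyl ketone, and C3 keeps its para-chlorophenyl group. The step drawn here, read from left to right, is a Claisen-type [3,3]-sigmatropic rearrangement of an allyl vinyl or allyl aryl ether, sulfide or amine.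

The saddle point and the minima on both sides were optimised at B3LYP-D3(BJ)/def2-SVP, and at the saddle point the reacting atoms form a ring of six atoms in a chair shape. Every other level is a single point on those structures. Two questions stand open. What does going to each of the other levels do to the barrier? How high does the barrier stand at each level? A third question concerns the reaction energy at the same levels. Unless the sentence names something else, read every energy as electronic energy at B3LYP-D3(BJ)/def2-SVP in the gas phase and every barrier as measured from the reactant at its lowest located minimum.

Take the shifts one level at a time. The first level to visit shares its basis set with the geometry's own level. In the calculation, going from B3LYP-D3(BJ)/def2-SVP to B3LYP/def2-SVP//B3LYP-D3(BJ)/def2-SVP, in electronic energy in the gas phase, raises the barrier, counted from the reactant at its lowest located minimum, by 1.2 kcal/mol. Two levels with a common basis set, each with a functional of its own, come next. Going from B3LYP-D3(BJ)/def2-SVP to M06-2X/def2-TZVP//B3LYP-D3(BJ)/def2-SVP, in electronic energy in the gas phase, raises the barrier, counted from the reactant at its lowest located minimum, by 6.7 kcal/mol. For the other level of this pair, going from B3LYP-D3(BJ)/def2-SVP to ωB97M-V/def2-TZVP//B3LYP-D3(BJ)/def2-SVP, in electronic energy in the gas phase, raises the barrier, counted from the reactant at its lowest located minimum, by 5.9 kcal/mol. The remaining two levels carry one functional and differ in basis set. Going from B3LYP-D3(BJ)/def2-SVP to ωB97X-D/6-311+G(d,p)//B3LYP-D3(BJ)/def2-SVP, in electronic energy in the gas phase, raises the barrier, counted from the reactant at its lowest located minimum, by 4.8 kcal/mol. For the other level of this pair, going from B3LYP-D3(BJ)/def2-SVP to ωB97X-D/def2-SVP//B3LYP-D3(BJ)/def2-SVP, in electronic energy in the gas phase, raises the barrier, counted from the reactant at its lowest located minimum, by 7.6 kcal/mol.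

How high, then, does the barrier stand at each level? As computed, with the saddle point and the minima on both sides kept as optimised at B3LYP-D3(BJ)/def2-SVP, the barrier in electronic energy above the reactant at its lowest located minimum in the gas phase comes to 23.9 kcal/mol at B3LYP-D3(BJ)/def2-SVP, 25.1 kcal/mol at B3LYP/def2-SVP, 30.6 kcal/mol at M06-2X/def2-TZVP, 29.8 kcal/mol at ωB97M-V/def2-TZVP, 28.7 kcal/mol at ωB97X-D/6-311+G(d,p) and 31.5 kcal/mol at ωB97X-D/def2-SVP.

Now the reaction energy, in the same order of levels. The level of the geometry gives a reaction energy that comes to -23.3 kcal/mol between the reactant and the product, each at its lowest located minimum, in electronic energy at B3LYP-D3(BJ)/def2-SVP in the gas phase. For the first single point the calculation returns a reaction energy that comes to -25.0 kcal/mol between the reactant and the product, each at its lowest located minimum, in electronic energy at B3LYP/def2-SVP//B3LYP-D3(BJ)/def2-SVP in the gas phase. The pair with the common basis set has a reaction energy that comes to -20.6 kcal/mol between the reactant and the product, each at its lowest located minimum, in electronic energy at M06-2X/def2-TZVP//B3LYP-D3(BJ)/def2-SVP in the gas phase and a reaction energy that comes to -21.9 kcal/mol between the reactant and the product, each at its lowest located minimum, in electronic energy at ωB97M-V/def2-TZVP//B3LYP-D3(BJ)/def2-SVP in the gas phase. The pair with one functional ends the list with a reaction energy that comes to -24.6 kcal/mol between the reactant and the product, each at its lowest located minimum, in electronic energy at ωB97X-D/6-311+G(d,p)//B3LYP-D3(BJ)/def2-SVP in the gas phase and a reaction energy that comes to -24.0 kcal/mol between the reactant and the product, each at its lowest located minimum, in electronic energy at ωB97X-D/def2-SVP//B3LYP-D3(BJ)/def2-SVP in the gas phase.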